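Notes to self, read the drawing before anything else: `CC(C)[CH2:6][C:4]1([N+:1](=[O:9])[O-:2])CCC1>>CC(C)[CH:6]=[C:4]1CCC1.[N:1](=[O:9])[OH:2]`. The reactant carries a four-membered carbon ring. One ring carbon, C4, bears the nitro group through C4-N1 and has no hydrogen on it. Next to C4, outside the ring, sits C6, a methylene carbon that holds H6 and an isopropyl group. In the nitro group, N1 bears the positive charge, O2 is drawn with the negative charge, and O9 is drawn double-bonded to N1. As drawn, from left to right, this step is a five-centre loss of nitrous acid from a nitroalkane.

Bookkeeping from the drawing: H6-C6 breaks, C4-N1 breaks, H6-O2 forms, and C6-C4 rises to a double bond. H6 has to travel from carbon to an oxygen of the nitro group, and the nitrogen has to leave the neighbouring carbon. One convention for these notes: by bond order is meant the Wiberg bond order in the IAO basis, by charge the IAO charge, at B3LYP-D3(BJ)/def2-SVP.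

Open questions. How far has each bond come at the top of the path? Where does that top lie between the two ends? What becomes of the charges on N1 and H6? How high is the top, and where does the step end?

Geometry comes next. The two breaking bonds start with an H6-C6 distance of 1.10 Å at the reactant end of the path and a C4-N1 distance of 1.53 Å. The optimised structure at the top has H6-O2 at 1.31 Å and H6-C6 at 1.32 Å and C4-N1 at 2.35 Å at the transition state. The same structure has an angle H6-C6-C4-N1 of 5° at the transition state.

Now the progress of each bond. H6-O2 has covered 48% of the way to its product bond order at the transition state, and H6-C6 has covered 54% of the way to its product bond order. C4-N1 has covered 80% of the way to its product bond order. At the transition state, C4-N1 is further along than H6-C6, and at the transition state, H6-O2 is less advanced than C4-N1. For the remaining bonds around the reacting centre, the structure has a C6-C4 bond order of 1.39 at the transition state, an N1-O2 bond order of 1.34 and an N1-O9 bond order of 1.67.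

And in motion, what do the bonds do? Along the path H6-C6 and H6-O2 change together, and along the path the bonds change in one stage. The three forming and breaking bonds have made 61% of their change in bond order on average at the transition state, with a synchronicity of 0.84 at the transition state. Where does this top lie? The transition state is late.

Charges, atom by atom. The calculation places 0.55 e on N1 at the reactant end of the path and 0.25 e on N1 at the transition state. For the travelling hydrogen, the numbers pair up as 0.13 e on H6 at the reactant end of the path and 0.27 e on H6 at the transition state.

Energy last. Unless something else is named, an energy here is an electronic energy at ωB97M-V/def2-TZVP on geometries from B3LYP-D3(BJ)/def2-SVP in the gas phase and a barrier is counted from the minimum at the reactant end of the path. In the calculation, level after level on the same structures (the saddle point and the minima on both sides, from B3LYP-D3(BJ)/def2-SVP), the barrier in electronic energy above the minimum at the reactant end of the path in the gas phase reads 43.9 kcal/mol at B3LYP-D3(BJ)/def2-SVP, 45.2 kcal/mol at B3LYP-D3(BJ)/6-31G(d), 48.2 kcal/mol at M06-2X/6-311+G(d,p), 47.1 kcal/mol at ωB97X-D/def2-TZVP and 46.7 kcal/mol at ωB97M-V/def2-TZVP. And the surrounding medium? At B3LYP-D3(BJ)/def2-SVP, in electronic energy, the SMD (solvation model based on density) continuum model of acetonitrile in place of the gas phase moves the barrier, counted from the reactant at its lowest located minimum, by 0.3 kcal/mol: the two values count as about the same. Where does the step end? The path closes with a reaction energy of 16.7 kcal/mol at ωB97M-V/def2-TZVP//B3LYP-D3(BJ)/def2-SVP in the gas phase, in electronic energy, between the minima at the two ends of the path.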